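Take the structures as drawn: `C(n1[n:9]cc(c(c1=O)Cl)OCc1nnc(o1)-c1ccc(cc1)F)C.[CH3:3][Br:1]>>C(c1oc(-c2ccc(cc2)F)nn1)Oc1c[n+:9](n(c(=O)c1Cl)CC)[CH3:3].[Br-:1]`. N9 sits in a six-membered ring, and its two ring neighbours are a carbon bearing one hydrogen and the nitrogen bearing the ethyl group. The other reacting centre, C3, carries three hydrogens and Br1. In the product N9 bears a formal positive charge and carries the methyl group, and Br1 stands apart with a negative charge. So N9-C3 forms and C3-Br1 breaks. In kind, the step is a halide displacement at carbon by the ring nitrogen of a pyridine-type ring.

How high is the barrier of this step, and what exactly does that phrase name? One saddle point can carry several numbers, so a sceptic asks at once which kind of energy is meant and from which zero it is counted. Here, the measure is gas-phase electronic energy, from the separate molecules, unless noted. Both geometries and energies were obtained with a neural network potential, OrbMol v2. The step faces a 37.4 kcal/mol barrier, in electronic energy, above the isolated molecules. The path started from a single starting conformer.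

Is bare electronic energy enough? Free energy is the next kind to ask about, and it needs a treatment of the soft vibrations. The treatment of low modes after Grimme places the entropy of each vibration between that of a harmonic oscillator and that of a free rotor, the closer to the rotor the softer the vibration, and it leaves zero-point energy and enthalpy harmonic. With that treatment the step faces a 50.2 kcal/mol barrier, in free energy (1 atm, 298 K, Grimme's treatment of low modes), above the isolated molecules. Free energy instead of electronic energy lifts the barrier from the separate molecules by 12.8 kcal/mol.

What about the zero itself? Two molecules that meet can also lie together as a bound pair, a minimum of its own, and a barrier can be counted from there. Does that move the number? Electronic energy then gives the saddle point a 41.8 kcal/mol barrier, in electronic energy, above the partners' complex. The electronic barrier is 4.4 kcal/mol higher from the complex of the two partners than from the separate molecules. In free energy the saddle point carries a 44.3 kcal/mol barrier, in free energy, above the complex of the two partners. The potential was built to copy ωB97M-V in def2-TZVPD.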